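`CC[c:7]1o[cH:3][cH:2][cH:4]1.FC(F)C[CH:5]=[O:9]`

Six atoms make up the ring in which the bonds change: C7, C4, C2 and C3 of the furan ring and C5 and O9 of the aldehyde, in `CC[c:7]1o[cH:3][cH:2][cH:4]1.FC(F)C[CH:5]=[O:9]>>CC[C@@:7]12O[C@@H:3]([CH:2]=[CH:4]1)[O:9][C@H:5]2CC(F)F`. As drawn, from left to right, this step is a hetero-Diels-Alder reaction of a diene with a heterodienophile. The ethyl group stands on C7, and the ring oxygen links C7 to C3, so those two carbons are the ends of the diene. Two bonds form: C7-C5 and C3-O9. C5-O9 drops to a single bond, C7-C4 and C2-C3 drop to single bonds, and C4-C2 rises to a double bond. The old ring oxygen ends up as a one-atom bridge between C7 and C3. The transition state on this path is endo.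

Before I plan around a step like this, I want to know how high its barrier stands. But high above what, and in which kind of energy? How far does the number move from one kind of energy to the next, and how far when the count starts somewhere else?

Energies are given in electronic energy at ωB97M-V/def2-TZVP//B3LYP-D3(BJ)/def2-SVP in the gas phase and a barrier is counted from the separated molecules, unless something else is named. The calculation finds a barrier that comes to 23.3 kcal/mol in electronic energy above the separated molecules at ωB97M-V/def2-TZVP//B3LYP-D3(BJ)/def2-SVP in the gas phase. That is the bare figure for the saddle point, and the next ones describe the same saddle point in other currencies. Zero-point energy is the next item on the bill, and the step shows a barrier that comes to 25.2 kcal/mol in electronic energy with zero-point energy above the separated molecules at ωB97M-V/def2-TZVP//B3LYP-D3(BJ)/def2-SVP in the gas phase. Enthalpy comes next, and the same saddle point has a barrier that comes to 24.3 kcal/mol in enthalpy above the separated molecules at ωB97M-V/def2-TZVP//B3LYP-D3(BJ)/def2-SVP in the gas phase. Free energy is the kind I plan with, and the harmonic treatment gives a barrier that comes to 39.0 kcal/mol in free energy (harmonic, 1 atm) above the separated molecules at ωB97M-V/def2-TZVP//B3LYP-D3(BJ)/def2-SVP in the gas phase. Handling the low modes after Grimme gives a barrier that comes to 39.6 kcal/mol in free energy (low modes after Grimme, 1 atm) above the separated molecules at ωB97M-V/def2-TZVP//B3LYP-D3(BJ)/def2-SVP in the gas phase.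

The standard state of a free energy for dissolved species is the concentration at which each molecule is counted, a fixed molarity in place of a fixed gas pressure. On that footing the harmonic treatment shows a barrier that comes to 37.1 kcal/mol in free energy (harmonic, 1 M) above the separated molecules at ωB97M-V/def2-TZVP//B3LYP-D3(BJ)/def2-SVP in the gas phase. The treatment with Grimme's low modes shows a barrier that comes to 37.7 kcal/mol in free energy (low modes after Grimme, 1 M) above the separated molecules at ωB97M-V/def2-TZVP//B3LYP-D3(BJ)/def2-SVP in the gas phase.

The two molecules also meet in a complex on the way in, and that minimum at the reactant end of the path is a second place to start. Taking it as the zero, the step has a barrier that comes to 27.6 kcal/mol in electronic energy above the complex of the two partners at ωB97M-V/def2-TZVP//B3LYP-D3(BJ)/def2-SVP in the gas phase. The free-energy bill from that zero is a barrier that comes to 30.9 kcal/mol in free energy (low modes after Grimme, 1 M) above the complex of the two partners at ωB97M-V/def2-TZVP//B3LYP-D3(BJ)/def2-SVP in the gas phase. Counted from the complex of the two partners the barrier in electronic energy at B3LYP-D3(BJ)/def2-SVP in the gas phase is 6.5 kcal/mol higher than counted from the separated molecules. One caution: in a basis of this size each partner borrows the other's basis functions once the two are close, which lowers the complex and the transition state by a few kcal/mol against the separated molecules (basis-set superposition).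

Now for where the step leads. The step carries a 4.8 kcal/mol reaction energy in electronic energy between the minima at the two ends of the path at ωB97M-V/def2-TZVP//B3LYP-D3(BJ)/def2-SVP in the gas phase. The same path shows a 10.6 kcal/mol reaction energy in electronic energy between the minima at the two ends of the path at B3LYP-D3(BJ)/def2-SVP in the gas phase.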